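Which bonds have to be made and broken in `O=[C:2]=[CH:3]/[CH:4]=[CH:6]\[CH:8]=[CH:5]/C(F)(F)F>>O=[C:2]1[CH:3]=[CH:4][CH:6]=[CH:8][C@@H:5]1C(F)(F)F`, and what stands on each side of the step? As drawn, from left to right, this step is a six-electron ring closure of a dienylketene to a cyclohexa-2,4-dienone. C2-C5 forms, and no bond breaks: no atom leaves its partner. In the same step C2-C3 drops to a single bond, C3-C4 rises to a double bond, C4-C6 drops to a single bond, C6-C8 rises to a double bond, and C8-C5 drops to a single bond. The reactant is an open chain with a ketene unit at one end: C2 is double-bonded to oxygen and to C3 and carries no hydrogen. The diene part of the chain, from C4 onward, ends in C5, which bears one hydrogen and the trifluoromethyl group. In the reactant C5 has three bonded partners; in the product it has four: C2, C8, a hydrogen and the carbon of the trifluoromethyl group. C5 is the one stereocentre of the product, drawn with a single configuration, and the reactant has none. The product is a six-membered carbocycle carrying a ketone group. C2 is its carbonyl carbon, bonded to oxygen, to C3 and to C5. All energies are electronic energies in the gas phase; a reaction energy is the difference between the minima at the two ends of the path; both levels are run on one set of geometries, from B3LYP-D3(BJ)/def2-SVP. For this step the calculation gives a reaction energy of -26.6 kcal/mol at M06-2X/def2-TZVP and of -28.4 kcal/mol at ωB97M-V/def2-TZVP, a shift of -1.8 kcal/mol. Within the class, over 67 counted steps, shifts run from -2.4 kcal/mol to -1.8 kcal/mol in eight cases of ten, with a median of -2.0 kcal/mol; this step, one of those counted, lies at the upper end of that span. As to a further step of the class, the class's rule gives that step's reaction energy at ωB97M-V/def2-TZVP as the one at M06-2X/def2-TZVP less 2.0 kcal/mol, with a margin of 0.4 kcal/mol, as far as that span reaches from the median; that margin is on the change of level alone. This step by the rule: -26.6 kcal/mol less 2.0 kcal/mol comes to -28.6 kcal/mol; the value computed at ωB97M-V/def2-TZVP is -28.4 kcal/mol, a gap of 0.2 kcal/mol, inside the margin.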